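`c1ccc(/[CH:5]=[CH:7]/[O:1][CH2:4][CH:2]=[CH2:9])nc1>>c1ccc([C@H:5]([CH2:9][CH:2]=[CH2:4])[CH:7]=[O:1])nc1` The reactant as drawn is an allyl vinyl ether whose vinyl carbon remote from oxygen bears a pyridyl ring; the product is an aldehyde with the allyl group on the carbon next to the formyl group. One bond forms, C5-C9, and one breaks, O1-C4. Which has come furthest at the transition state: the bond between the ether oxygen and the allyl methylene carbon, or the new bond between the pyridyl-bearing carbon and the terminal carbon of the allyl group?

The reacting atoms form a ring of six atoms at the transition state, in a boat shape.

The Wiberg bond orders (IAO basis, at B3LYP-D3(BJ)/def2-SVP) of the bonds that change, each at the reactant end of the path, at the transition state and at the product end: C5-C9 0.00, 0.26, 0.98; O1-C4 0.94, 0.36, 0.00; C7-O1 1.11, 1.47, 1.94; C4-C2 1.02, 1.41, 1.97; C5-C7 1.72, 1.41, 0.95; C2-C9 1.97, 1.55, 1.03. O1-C4 is the bond from the ether oxygen to the allyl methylene group, and C5-C9 joins the carbon next to the pyridyl ring to the terminal methylene of the allyl group; at the transition state O1-C4, which breaks, has gone through 62% of its change in bond order, the most among the bonds that form or break, and C5-C9, which forms, through 26%, the least. The synchronicity at the transition state is 0.59: it is counted only over the bonds that form or break (C5-C9 and O1-C4), not over those that only change their order, and 1 would mean that all of them have gone through the same share of their change in bond order.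

The IAO charges on the labelled atoms, at B3LYP-D3(BJ)/def2-SVP, in e, again at the reactant end of the path, the transition state and the product end: C5 -0.25, -0.20, -0.16; C7 0.09, 0.17, 0.27; O1 -0.31, -0.42, -0.37; C4 -0.04, -0.13, -0.30; C2 -0.13, -0.16, -0.12; C9 -0.29, -0.21, -0.24. O1 is the ether oxygen of the reactant, placed between the vinyl carbon C7 and the allyl methylene C4, and it is the carbonyl oxygen of the aldehyde in the product; on the way to the transition state O1 has become more negative by 0.11 e: the largest such shift among the labelled atoms. About half of the shift in charge on the labelled atoms is done by the transition state. Added up over the changing bonds that end at one atom, the Wiberg orders at the reactant end of the path, at the transition state and at the product end come to: O1 (O1-C4 and C7-O1): 2.05, 1.83, 1.94, lowest at the transition state.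

For this passage from allyl vinyl ether to aldehyde through the boat-shaped ring of reacting atoms, the calculation gives a barrier of 37.6 kcal/mol in electronic energy above the reactant at its lowest located minimum at ωB97M-V/def2-TZVP//B3LYP-D3(BJ)/def2-SVP in the gas phase.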